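The ring of atoms in which the bonds change has five members in `Clc1ccc(/[CH:3]=[S+:5]/[O-:1])cc1.[CH:4]#[CH:9]>>Clc1ccc([C@@H:3]2[S:5][O:1][CH:9]=[CH:4]2)cc1`: C3, S5 and O1 belong to one molecule, C4 and C9 to the other. The molecule with three of these atoms is a chain in which C3 is double-bonded to S5 and S5 is singly bonded to O1; S5 carries a formal positive charge and O1 a formal negative charge. C3 bears one hydrogen and a phenyl ring with a chlorine atom para to C3. The other molecule is ethyne, whose triple bond C4-C9 carries one hydrogen on each carbon and no further group. C3-C4 forms between the carbon end of the chain and one carbon of ethyne, and O1-C9 forms between the oxygen end and the other. In the same step, C3-S5 drops to a single bond and C4-C9 drops to a double bond. What is new in the product is an uncharged ring of five atoms, in which C3 has gained a carbon neighbour and is now a stereocentre, and O1 now bears a carbon.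
Of this reaction's class 30 reactions are computed by us and summarised on a card (the numbers of one class's reactions, counted together); each is, as drawn, a 1,3-dipolar cycloaddition of a sulfine (a thiocarbonyl oxide) to an alkyne; these reactions all pair a thiocarbonyl S-oxide with ethyne or a disubstituted alkyne. A barrier counts from the separated molecules; all energies are electronic, at ωB97M-V/def2-TZVP//B3LYP-D3(BJ)/def2-SVP in the gas phase. Half of the card's barriers lie under 21.7 kcal/mol, half over it; the middle eight tenths reach from 15.3 kcal/mol to 24.7 kcal/mol. With each member left out in turn, the median of the others misses its barrier by 3.0 kcal/mol on the mean and comes within two kcal/mol for 40% of them. The card's estimate for this reaction, made without it, comes to 21.7 kcal/mol. The barrier that the calculation finds for this reaction is 19.2 kcal/mol. Against the card's middle eight tenths this barrier lies inside the span. The estimate missed by 2.5 kcal/mol, too high; that is about as large as the card's mean error of 3.0 kcal/mol. At the saddle point, eight of ten of the card's reactions show C3-C4 at 2.17 Å to 2.44 Å; estimate 2.29 Å, calculation 2.20 Å; eight of ten of the card's reactions show O1-C9 at 1.89 Å to 2.25 Å; estimate 2.16 Å, calculation 2.13 Å.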